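I start with the two molecules as drawn. In `C[C:8]1([OH:4])C[CH2:1]1`, C8 sits in a three-membered ring. It carries a methyl group and the hydroxyl group O4-H4. C1 is a ring methylene joined directly to C8. In `O=C[CH:9]=[O:3]`, C9 is an aldehyde carbon, doubly bonded to O3, and its neighbour is a second aldehyde group.

Now the product, `C[C:8](C[CH2:1][CH:9](C=O)[OH:3])=[O:4]`. I go through the bonds one at a time. C1-C9 forms. C8-C1 breaks, and the small ring is open. O4-H4 breaks. O3-H4 forms, and the hydrogen now sits on the former aldehyde oxygen. C8-O4 rises to a double bond, giving a methyl ketone. C9-O3 drops to a single bond, giving an alcohol carbon that still bears the untouched aldehyde group.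

I trace the reacting atoms at the saddle point: C1, C9, O3, H4, O4, C8, and back to C1. That is a ring of six atoms.

The saddle point and the minima on both sides were optimised at B3LYP-D3(BJ)/def2-SVP. The other two levels are single points on those structures. My questions are these. How high is the barrier? By how much does the number differ when the level is exchanged?

I fix the convention: what follows is electronic energy at B3LYP-D3(BJ)/def2-SVP in the gas phase wherever nothing else is named, with each barrier counted from the separated molecules.

I take the shifts before the barriers. For one of the single-point levels, set against B3LYP-D3(BJ)/def2-SVP, M06-2X/def2-TZVP//B3LYP-D3(BJ)/def2-SVP raises the barrier, counted from the separated molecules, by 6.9 kcal/mol, both in electronic energy in the gas phase. For the other, set against B3LYP-D3(BJ)/def2-SVP, ωB97M-V/def2-TZVP//B3LYP-D3(BJ)/def2-SVP raises the barrier, counted from the separated molecules, by 7.9 kcal/mol, both in electronic energy in the gas phase.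

Now the barriers themselves, in the same order of levels: with the saddle point and the minima on both sides kept as optimised at B3LYP-D3(BJ)/def2-SVP, the barrier in electronic energy above the separated molecules in the gas phase comes to 14.1 kcal/mol at B3LYP-D3(BJ)/def2-SVP, 21.0 kcal/mol at M06-2X/def2-TZVP and 21.9 kcal/mol at ωB97M-V/def2-TZVP.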